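In `C[Si](C)(C)Oc1cc[c:8](-[c:3]2[n:9][o:7][c:4](=O)[o:2]2)cc1>>C[Si](C)(C)Oc1cc[c:8]([N:9]=[C:3]=[O:2])cc1.O=[C:4]=[O:7]`, C3 carries an aryl ring through the ring carbon C8, and the position para to C8 bears an oxygen with a trimethylsilyl group on it. This silyl ether lies outside the bonds that change. The other part of the reactant is a five-membered ring of two carbons, two oxygens and one nitrogen. Going round it, C3 is bonded to N9, N9 to O7, O7 to C4, C4 to O2, and O2 to C3. C4 also carries a carbonyl oxygen outside the ring, so C4 has three oxygen neighbours. N9 has just two neighbours, C3 and O7, while C3 has three, namely C8, N9 and O2.

The product side shows two molecules. One is carbon dioxide, built from C4, O7 and the carbonyl oxygen. The other is an isocyanate, in which the chain of N9, C3 and O2 is attached to the aryl ring through N9. The aryl ring and its silyl ether appear unchanged on both sides.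

Setting the two sides against each other gives the list of changes. C8 is bonded to C3 on the left and to N9 on the right, so C8-C3 breaks and C8-N9 forms, and the aryl group exchanges a carbon neighbour for a nitrogen one. The five-membered ring opens in two places: N9-O7 breaks and C4-O2 breaks, and these two cuts release C4 with O7 and the carbonyl oxygen. O7-C4 rises to a double bond, and C3-O2 rises to a double bond. All of this belongs to the same step. What remains to ask is how high the saddle point of this step lies.

Energies are electronic, at B3LYP-D3(BJ)/def2-SVP; the barrier is counted from the minimum at the reactant end of the path; each number in a solvent rests on single points at the gas-phase geometries and is set against the gas phase; 0.5 kcal/mol or less counts as about the same. For this fragmentation, the calculation finds a barrier of 41.2 kcal/mol in the gas phase. With the conductor-like model, acetonitrile lowers the barrier by 1.8 kcal/mol; toluene lowers it by 0.9 kcal/mol. With SMD, acetonitrile lowers the barrier by 2.0 kcal/mol; toluene lowers it by 0.9 kcal/mol. For each solvent the two continuum models, the conductor-like one and SMD, give barriers within 0.5 kcal/mol of each other. Charges are IAO charges. The labelled atoms as drawn are the ring atoms C3, N9, O7, C4 and O2 and the aryl carbon C8, and at them C8-N9 forms, C8-C3, N9-O7 and C4-O2 break, and C3-O2 and O7-C4 rise to double bonds. Signs aside, the labelled atoms bear 0.32 e more charge at the transition state than at the reactant end of the path. Of every 100 steps computed alike whose labelled atoms bear over 0.10 e more charge, signs aside, at the transition state, acetonitrile in the conductor-like model lowers the barrier in 62, leaves it about the same in 21 and raises it in 17: this step is one of the 62 with the lower barrier; in SMD acetonitrile lowers this step's barrier.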